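`CS[C:4](=[S:7])[O:5][c:1]1ccccc1C(=O)N(C)C`

At the reactant end of the path, the benzene ring is attached through its carbon C1 to O5. O5 is bonded to C4, and C4 carries a double bond to S7 as well as a methylsulfanyl group. The ring carbon next to C1 bears a dimethylamide group, which appears unchanged on both sides of the equation. As a labelled reaction, the step is `CS[C:4](=[S:7])[O:5][c:1]1ccccc1C(=O)N(C)C>>CS[C:4]([S:7][c:1]1ccccc1C(=O)N(C)C)=[O:5]`. As drawn, from left to right, this step is a 1,3 shift of an aryl group from oxygen to sulfur in O-aryl thiono compounds.

Reading the two sides against each other gives the bonds that must change. On the product side, S7 bridges C1 and C4, and C4 carries a double bond to O5 together with the same methylsulfanyl group. C1-S7 forms and C1-O5 breaks. Around C4, O5-C4 rises to a double bond and C4-S7 drops to a single bond. The sulfur of the methylsulfanyl group is a different atom from S7, and it stays on C4. Both O5 and S7 are attached to C4, so the aryl group travels between two atoms of one carbon centre. Two matters remain open, and the drawings alone leave them unanswered: the place of the transition state on the path and the height of the barrier.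

Bond orders are Wiberg bond orders in the IAO basis. Energies are given in electronic energy at B3LYP-D3(BJ)/def2-SVP in the gas phase and a barrier is counted from the minimum at the reactant end of the path, unless something else is named. The path has a single stage. Where does the transition state lie? 48% of the stretch of the path in which the bonds change lies before the transition state. Early or late is judged here by the bond orders: on average the two forming and breaking bonds have come 54% of their way at the transition state (early under 40%, late over 60%), which makes it central; the place on the way, in per cent of the stretch, is a second measure.

C1 is the atom to watch now, with O5 and S7 on either side of it. What energy and what bond lengths belong to C1-S7 and C1-O5 in the middle of the stretch? At 50% of the stretch of the path in which the bonds change, the electronic energy at B3LYP-D3(BJ)/def2-SVP in the gas phase is 43.2 kcal/mol above the minimum at the reactant end of the path, with C1-S7 at 2.31 Å (bond order 0.53), C1-O5 at 1.91 Å (0.38). How high is the barrier of the step? The calculation gives a 43.2 kcal/mol barrier at B3LYP-D3(BJ)/def2-SVP in the gas phase, in electronic energy, above the minimum at the reactant end of the path, beside a 44.3 kcal/mol barrier at ωB97M-V/def2-TZVP//B3LYP-D3(BJ)/def2-SVP in the gas phase, in electronic energy, above the minimum at the reactant end of the path.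

The atom to look at next is again C1, with its bonds to S7 and O5. At 99% of the stretch of the path in which the bonds change, the electronic energy at B3LYP-D3(BJ)/def2-SVP in the gas phase is 15.2 kcal/mol above the minimum at the reactant end of the path, with C1-S7 at 1.96 Å (bond order 0.94), C1-O5 at 2.32 Å (0.03). From the point at 99% of that stretch the energy has 24.2 kcal/mol yet to fall to the minimum at the product end of the path. For the step as a whole, the optimised minima give a -9.0 kcal/mol reaction energy at B3LYP-D3(BJ)/def2-SVP in the gas phase, in electronic energy, between the minima at the two ends of the path.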